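`O=[N+]([O-])c1ccc([C@@H:3]2[CH:4]=[CH:8][O:7]2)cc1>>O=[N+]([O-])c1ccc(/[CH:3]=[CH:4]/[CH:8]=[O:7])cc1`

`C[Si](C)(C)[C@H:3]1[CH:4]=[CH:8][O:7]1>>C[Si](C)(C)/[CH:3]=[CH:4]/[CH:8]=[O:7]`

Read from left to right, both reactions drawn here are of one class: each is a four-electron ring opening of a 2H-oxete.

The single change between the two structures is the group on C3: a 4-nitrophenyl group in the 4-nitrophenyl member, a trimethylsilyl group in the trimethylsilyl member. The 4-nitrophenyl group is a benzene ring joined to C3 through one ring carbon, with a nitro group at the opposite ring position. The trimethylsilyl group is a silicon atom bearing three methyl groups, and the silicon is bonded directly to C3. Each reactant is a four-membered ring of one oxygen and three carbons, with one carbon-carbon double bond. Around that ring, C3 is joined to C4, C4 to C8 by the double bond, C8 to O7, and O7 back to C3; C3 also carries one hydrogen and is a stereocentre. In both members O7-C3 breaks and the ring opens. No new bond joins atoms that were apart in the reactant. O7-C8 rises to a double bond, C4-C3 rises to a double bond, and C8-C4 drops to a single bond. The varied group thus sits on an atom that loses a bond. Each product is an open-chain unsaturated aldehyde with O7 as the aldehyde oxygen on C8, and its alkene carries the varied group and the aldehyde carbon trans to each other.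

The kind of energy and the level stay the same throughout: electronic energy, at B3LYP-D3(BJ)/def2-SVP; for either member a barrier is the height above the reactant at its lowest located minimum; each structure is the one optimised in the gas phase, with the solvent model added by a single-point calculation; which barrier is the lower is said only for gaps over 1.0 kcal/mol. In the gas phase the calculation gives 18.6 kcal/mol for the 4-nitrophenyl member and 25.4 kcal/mol for the trimethylsilyl member: the two lie 6.8 kcal/mol apart, and the 4-nitrophenyl member has the lower barrier. The 4-nitrophenyl member's barrier stands at 17.5 kcal/mol and the trimethylsilyl member's at 24.1 kcal/mol in a conductor-like polarizable continuum model of acetonitrile: the two lie 6.6 kcal/mol apart, and the 4-nitrophenyl member has the lower barrier. With the change of medium the 4-nitrophenyl member's barrier moves by -1.1 kcal/mol and the trimethylsilyl member's by -1.3 kcal/mol; with its sign, as the trimethylsilyl member's barrier less the 4-nitrophenyl member's, the gap reads +6.8 kcal/mol and then +6.6 kcal/mol: a move of 0.2 kcal/mol. For the 368 pairs counted in this class, which 264 reactions make up, the median size of a barrier's move is 1.8 kcal/mol, that of a gap's move 0.4 kcal/mol; 0.9 kcal/mol or less is the move of eight gaps in ten; of the 296 pairs whose gap is called in the gas phase, the order in the conductor-like model of acetonitrile is the same in 287, the reverse in none and too close to call in 9; the count takes in this pair too. Turning to a further pair of the class, the gap in the conductor-like model of acetonitrile is usually found within 0.9 kcal/mol of the gap in the gas phase; a barrier by itself moves by 1.8 kcal/mol in the median, at least twice as far as a gap (0.4 kcal/mol); what is counted is what the change of medium does to a pair's gap, not the error of the continuum model. Worked on this pair: a move of 0.2 kcal/mol, within the allowance of 0.9 kcal/mol; the 4-nitrophenyl member has the lower barrier in the gas phase and in the conductor-like model of acetonitrile alike: the order holds.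

How often such an estimate holds was counted on some computed cases of the class; for further cases it may hold less often.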